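The ring in which the bonds change runs through six atoms at the saddle point of this step, `CO[C:3]([CH:1]=[CH2:4])=[CH2:9].O=C[C:7](F)=[CH2:8]>>CO[C:3]1=[CH:1][CH2:4][C@:7](F)(C=O)[CH2:8][CH2:9]1`. Its atoms are C4, C1, C3, C9, C8 and C7. C3 carries the methoxy group, and C7 carries the fluorine and the formyl group.

As drawn, from left to right, this step is a Diels-Alder reaction.

C4-C7 and C9-C8 are the two new bonds that close the ring. C4-C1, C3-C9 and C7-C8 each drop to a single bond, and C1-C3 rises to a double bond. The saddle point is endo, with formyl as the reference group, and s-cis. It and the minima on both sides were optimised at B3LYP-D3(BJ)/def2-SVP, and each further level in this account is a single point on those geometries.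

How high is the barrier where the geometries were found, and how large is the reaction energy? Unless the sentence names something else, read every energy as electronic energy at B3LYP-D3(BJ)/def2-SVP in the gas phase and every barrier as measured from the separated molecules. The calculation gives a 6.5 kcal/mol barrier in electronic energy above the separated molecules at B3LYP-D3(BJ)/def2-SVP in the gas phase. Beside it stands a reaction energy that comes to -47.9 kcal/mol in electronic energy between the separate, relaxed molecules of the two sides at B3LYP-D3(BJ)/def2-SVP in the gas phase.

What happens when the basis set is exchanged and the functional kept, as in B3LYP-D3(BJ)/6-31G(d)? This single point yields a 5.9 kcal/mol barrier in electronic energy above the separated molecules at B3LYP-D3(BJ)/6-31G(d)//B3LYP-D3(BJ)/def2-SVP in the gas phase. For the whole step it yields a reaction energy that comes to -48.2 kcal/mol in electronic energy between the separate, relaxed molecules of the two sides at B3LYP-D3(BJ)/6-31G(d)//B3LYP-D3(BJ)/def2-SVP in the gas phase. Set against B3LYP-D3(BJ)/def2-SVP, B3LYP-D3(BJ)/6-31G(d)//B3LYP-D3(BJ)/def2-SVP moves the barrier, counted from the separated molecules, by 0.6 kcal/mol: the two values count as about the same; both barriers are in electronic energy in the gas phase.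

What does M06-2X/def2-TZVP make of the same structures? Here the saddle point stands at a 14.6 kcal/mol barrier in electronic energy above the separated molecules at M06-2X/def2-TZVP//B3LYP-D3(BJ)/def2-SVP in the gas phase. The two ends of the step are separated by a reaction energy that comes to -48.1 kcal/mol in electronic energy between the separate, relaxed molecules of the two sides at M06-2X/def2-TZVP//B3LYP-D3(BJ)/def2-SVP in the gas phase. Set against B3LYP-D3(BJ)/def2-SVP, M06-2X/def2-TZVP//B3LYP-D3(BJ)/def2-SVP raises the barrier, counted from the separated molecules, by 8.1 kcal/mol; both barriers are in electronic energy in the gas phase.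

And ωB97M-V/def2-TZVP? This single point returns a 16.1 kcal/mol barrier in electronic energy above the separated molecules at ωB97M-V/def2-TZVP//B3LYP-D3(BJ)/def2-SVP in the gas phase. Its figure for the whole step is a reaction energy that comes to -49.9 kcal/mol in electronic energy between the separate, relaxed molecules of the two sides at ωB97M-V/def2-TZVP//B3LYP-D3(BJ)/def2-SVP in the gas phase. Set against B3LYP-D3(BJ)/def2-SVP, ωB97M-V/def2-TZVP//B3LYP-D3(BJ)/def2-SVP raises the barrier, counted from the separated molecules, by 9.6 kcal/mol; both barriers are in electronic energy in the gas phase.

Two levels remain, and they share one functional under two basis sets. What does ωB97X-D/6-311+G(d,p) give? The answer for the saddle point is a 13.7 kcal/mol barrier in electronic energy above the separated molecules at ωB97X-D/6-311+G(d,p)//B3LYP-D3(BJ)/def2-SVP in the gas phase. For the step as a whole the answer is a reaction energy that comes to -50.8 kcal/mol in electronic energy between the separate, relaxed molecules of the two sides at ωB97X-D/6-311+G(d,p)//B3LYP-D3(BJ)/def2-SVP in the gas phase. Set against B3LYP-D3(BJ)/def2-SVP, ωB97X-D/6-311+G(d,p)//B3LYP-D3(BJ)/def2-SVP raises the barrier, counted from the separated molecules, by 7.2 kcal/mol; both barriers are in electronic energy in the gas phase.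

What, finally, does ωB97X-D/def2-TZVP give? The saddle point now carries a 15.6 kcal/mol barrier in electronic energy above the separated molecules at ωB97X-D/def2-TZVP//B3LYP-D3(BJ)/def2-SVP in the gas phase. The step as drawn carries a reaction energy that comes to -48.7 kcal/mol in electronic energy between the separate, relaxed molecules of the two sides at ωB97X-D/def2-TZVP//B3LYP-D3(BJ)/def2-SVP in the gas phase. Set against B3LYP-D3(BJ)/def2-SVP, ωB97X-D/def2-TZVP//B3LYP-D3(BJ)/def2-SVP raises the barrier, counted from the separated molecules, by 9.1 kcal/mol; both barriers are in electronic energy in the gas phase.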